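In the first partner, `CCC=[C:5]=[O:7]`, an ethyl group and a hydrogen sit on the unlabelled end carbon of a ketene. That end carbon is doubly bonded to C5, which is in turn doubly bonded to O7; it stands next to the reacting atoms and takes no new bond itself. In the second partner, `C[C:2](F)=[C:3]=O`, also a ketene, the groups stand directly on a reacting atom: C2 carries a methyl group and a fluorine and is doubly bonded to C3, whose own oxygen bears no label. The whole change is written `CCC=[C:5]=[O:7].C[C:2](F)=[C:3]=O>>CC/C=[C:5]1/[O:7][C:3](=O)[C@:2]1(C)F`. C5 of the first ketene meets C2 of the second, and C2-C5 forms; in the same step, O7 meets C3, and C3-O7 forms. C2-C3 drops to a single bond, and C5-O7 drops to a single bond.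

The product, `CC/C=[C:5]1/[O:7][C:3](=O)[C@:2]1(C)F`, holds a four-membered ring of three carbons and one oxygen. Going round that ring, one passes C2, C3, O7 and C5, and then returns to C2. C3 keeps the double bond to its unlabelled oxygen, which stands outside the ring as a carbonyl oxygen. O7, formerly the oxygen of the first ketene, is now the ring oxygen, bonded to C3 and C5. C5 keeps its double bond to the end carbon of the first ketene, and this double bond lies outside the ring, with the ethyl group and the hydrogen still on its far carbon. C2 keeps the methyl group and the fluorine; now a saturated ring carbon bonded to C3 and C5, it is a stereocentre, drawn with one configuration.

This reaction's class has a card, which rests on 44 reactions of our own computing; each is, as drawn, a [2+2] cycloaddition of two ketenes to a 4-alkylidene beta-lactone (the diketene type), and has a path that joins its two ends; all of them pair ketene or a monosubstituted ketene with a disubstituted ketene, come from parent structures in which the group on the end carbon of one ketene and the second group, beside methyl, on the end carbon of the other are varied, and have 8 to 10 non-hydrogen atoms in all. The level is ωB97M-V/def2-TZVP//B3LYP-D3(BJ)/def2-SVP in the gas phase, the energies are electronic, and a barrier counts from the separated molecules. From 9.5 kcal/mol to 20.2 kcal/mol run the middle eight tenths of the card's barriers; the median of all is 15.7 kcal/mol. How far such an estimate carries, the members show: left out in turn and given the median of the others, they are missed by 3.5 kcal/mol on the mean; for 43% of them the estimate lies within two kcal/mol. Left out in its turn, this reaction is given 15.5 kcal/mol. The barrier from the calculation itself is 17.2 kcal/mol. That lies inside the span of the card's middle eight tenths. The estimate came out 1.7 kcal/mol too low, a miss smaller than the card's mean error of 3.5 kcal/mol. At the saddle point, C2-C5 measures 1.63 Å to 2.05 Å in eight of ten of the card's reactions, 1.91 Å by the card's estimate and 1.99 Å in the calculation; C3-O7 measures 2.18 Å to 2.51 Å in eight of ten of the card's reactions, 2.42 Å by the card's estimate and 2.28 Å in the calculation. As judged by how far its bonds have changed, the saddle point is early.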